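We write the step on the board: `CC(C)/[CH:6]=[S+:4]/[O-:3].FC(F)[C:2]#[CH:9]>>CC(C)[C@H:6]1[S:4][O:3][CH:9]=[C:2]1C(F)F`. The forecaster thought of a three-atom dipole, with its two ends at C6 and O3 and the alkyne carbons C2 and C9 as the other component. As drawn, from left to right, this step is a 1,3-dipolar cycloaddition of a sulfine (a thiocarbonyl oxide) to an alkyne. Partner A is `CC(C)/[CH:6]=[S+:4]/[O-:3]`, which bears O3, S4 and C6, and partner B is `[CH:9]#[C:2]C(F)F`, which bears C2 and C9.

Let us read the drawing slowly. S4 carries the formal positive charge and O3 the formal negative one. C6 bears the isopropyl group, C2 bears the difluoromethyl group, and C9 is the terminal carbon of the triple bond. C6-C2 and O3-C9 are the two new bonds, and they close a ring of five atoms: C6, S4, O3, C9 and C2.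

The forecaster reasoned that the difluoromethyl group would drain electron density from the triple bond. It reasoned that C9, the carbon remote from that group, would be the more electrophilic site and would suit the nucleophilic oxygen O3. The isopropyl group on C6 should push the same way, and C6-C2 should be the longer and less developed of the two forming bonds. The forecaster guessed a definite length for each of them.

For the height of the climb, the forecaster argued that bending an alkyne should cost energy. It reasoned that the difluoromethyl group would lower the accepting orbital of the alkyne and that a sulfine should be a reactive dipole. The forecaster judged these influences against each other and guessed one figure for the barrier. Both forming bonds would still be over their final lengths, yet the forecaster thought the geometry would be bent toward the product. The forecaster concluded that the transition state would be central.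

Now to the computed saddle point, starting with the carbon-carbon contact. The optimised structure has a C6-C2 distance of 2.34 Å at the transition state. The forecast of 2.35 Å for C6-C2 was 0.01 Å too long, which counts as a hit. At the oxygen end we read an O3-C9 distance of 2.04 Å. The forecast of 2.05 Å for O3-C9 was 0.01 Å too long, which counts as a hit. For scale, the product end of the path has a C6-C2 distance of 1.51 Å at the product end of the path and an O3-C9 distance of 1.35 Å.

How far has the bonding come? The bond orders are of Wiberg's kind, in the IAO basis and the charges are IAO charges, at B3LYP-D3(BJ)/def2-SVP. We find C6-C2 with a bond order of 0.29 at the transition state and O3-C9 with a bond order of 0.35. Around the ring we have C6-S4 with a bond order of 1.39, C2-C9 with a bond order of 2.47 and S4-O3 with a bond order of 1.14. The path runs in one stage. Measured against the whole change, C6-C2 has made 29% of its change in bond order at the transition state, and O3-C9 has made 30% of its change in bond order. O3-C9 and C6-C2 are about equally far along at the transition state. Where on the path does that leave the saddle point? On average the two forming bonds stand at 29% of their change in bond order at the transition state. The blind forecast that the transition state would be central does not hold: the saddle point is early.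

Let us turn to the energetics. Barriers are counted from the complex of the two partners; unless something else is named they are given in free energy (harmonic, 1 atm), in the gas phase, at ωB97M-V/def2-TZVP//B3LYP-D3(BJ)/def2-SVP. On the frontier orbitals, the gap from the HOMO of partner A to the LUMO of partner B at B3LYP-D3(BJ)/def2-SVP, 6.5 eV, and the gap from the HOMO of partner B to the LUMO of partner A at B3LYP-D3(BJ)/def2-SVP, 6.6 eV, are about the same. Next we ask what it costs to bring the two partners into shape for each other. The electronic distortion energy of partner A at B3LYP-D3(BJ)/def2-SVP in the gas phase, 10.8 kcal/mol, and that of partner B, 10.6 kcal/mol, are about the same. Against that stands an electronic interaction energy of -14.0 kcal/mol between the two distorted partners at the transition state at B3LYP-D3(BJ)/def2-SVP in the gas phase. The 10.8 kcal/mol of electronic energy to distort partner A, the 10.6 kcal/mol of electronic energy to distort partner B and the electronic interaction energy of -14.0 kcal/mol between them add up to the barrier of 7.4 kcal/mol in electronic energy above the separated molecules at B3LYP-D3(BJ)/def2-SVP in the gas phase. Between its two ends the path carries a reaction energy of -44.3 kcal/mol in free energy (harmonic, 1 atm) between the minima at the two ends of the path at ωB97M-V/def2-TZVP//B3LYP-D3(BJ)/def2-SVP in the gas phase. The height of the climb from the complex remains to be written on the board, and the calculation gives a barrier of 28.3 kcal/mol in free energy (harmonic, 1 atm) above the complex of the two partners at ωB97M-V/def2-TZVP//B3LYP-D3(BJ)/def2-SVP in the gas phase. The blind forecast of 23.0 kcal/mol for the barrier in free energy (harmonic, 1 atm) above the complex of the two partners at ωB97M-V/def2-TZVP//B3LYP-D3(BJ)/def2-SVP in the gas phase was 5.3 kcal/mol too low.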